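The forecaster could see the two drawn structures, the list of bonds that change, the method and the medium; no energy, no length and no bond order of the calculation was at hand. The reactant is `C/[C:7](O)=[C:3](/C)[N:1](N)[CH:9]=O`. In it N1 carries an amino group, the formyl carbon C9 and the alkene carbon C3, and C3 is doubly bonded to C7, which bears a hydroxyl group and a methyl group. The product is `C[C:7](O)([CH:9]=O)/[C:3](C)=[N:1]/N`. Here the formyl group sits on C7, which now has four single bonds, and C3 is doubly bonded to N1. The step is therefore a shift of the formyl group from nitrogen to carbon across three atoms: C7-C9 forms and N1-C9 breaks, while N1-C3 rises to a double bond and C3-C7 drops to a single bond. The reacting atoms N1, C3, C7 and C9 make up a ring of four atoms at the transition state.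

The forecaster reasoned that the lone pairs on the hydroxyl oxygen and on N1 would push electron density toward C7, which is right for N1 but mistaken for the oxygen, whose lone pair pushes density toward C3. It reasoned that the amino group on N1 would compete for the nitrogen lone pair and should leave C9 open to attack, but the premise is mistaken: the amino group is itself a lone-pair donor and withdraws only inductively. The forecaster argued that the small ring would force a poor angle of approach at C9, and that this should make the shift costly. It thought that the two electronic effects, as it saw them, would take something off that cost. The forecaster pictured a distorted tetrahedral C9, with a new bond that should still be long and an old bond that should be stretched but not yet severed. Both bonds were thought to stand about midway along their change, so the forecaster concluded that the transition state would be central.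

The geometry of the saddle point comes before the energy. For the new bond, the optimised structure has a C7-C9 distance of 1.99 Å at the transition state, against a C7-C9 distance of 1.53 Å at the product end of the path. The blind forecast of 2.05 Å for C7-C9 at the transition state came out 0.06 Å too long, which counts as a hit. The departing bond starts from an N1-C9 distance of 1.37 Å at the reactant end of the path and is found with an N1-C9 distance of 1.83 Å at the transition state. On this second length, the forecast of 1.85 Å for N1-C9 came out 0.02 Å too long, which counts as a hit.

How far has each bond come in electronic terms? A word on the quantities used: the charges are IAO charges and the bond orders are of Wiberg's kind, in the IAO basis, at B3LYP-D3(BJ)/def2-SVP. In the calculation, C7-C9 has covered 43% of the way to its product bond order at the transition state, and N1-C9 has covered 61% of the way to its product bond order. The two bonds of the backbone show a bond order of 1.23 for N1-C3 and a bond order of 1.19 for C3-C7. By the same count, on average the two forming and breaking bonds stand at 52% of their change in bond order. As to the position of the saddle point on the path, the blind forecast that the transition state would be central holds: the transition state is central.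

What remains is the height of the climb. The convention is this: unless something else is named, an energy here is an electronic energy at ωB97M-V/def2-TZVP on geometries from B3LYP-D3(BJ)/def2-SVP in the gas phase, and a barrier is counted from the minimum at the reactant end of the path. The two ends of the path are separated by a 3.9 kcal/mol reaction energy in electronic energy between the minima at the two ends of the path at ωB97M-V/def2-TZVP//B3LYP-D3(BJ)/def2-SVP in the gas phase. The calculation finds a barrier of 59.5 kcal/mol in electronic energy above the minimum at the reactant end of the path at ωB97M-V/def2-TZVP//B3LYP-D3(BJ)/def2-SVP in the gas phase. The blind forecast of 33.0 kcal/mol for the barrier in electronic energy above the minimum at the reactant end of the path at ωB97M-V/def2-TZVP//B3LYP-D3(BJ)/def2-SVP in the gas phase came out 26.5 kcal/mol too low.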